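`C=CC[N:5]=[N+:8]=[N-:7].C[C:2]#[C:4]Br>>C=CC[n:5]1[n:8][n:7][c:2](C)[c:4]1Br`

`CC(C)(C)[N:5]=[N+:8]=[N-:7].C[C:2]#[C:4]Br>>CC(C)(C)[n:5]1[n:8][n:7][c:2](C)[c:4]1Br`

One class holds both reactions shown: taken from left to right as drawn, either one is a 1,3-dipolar cycloaddition of an azide to an alkyne.

The allyl member and the tert-butyl member have the same alkyne on the left-hand side: C2 and C4 are joined by a triple bond, C2 carries a methyl group and C4 carries a bromine atom. Beside it on the left stands an azide in each member, a chain of three nitrogens, N5, N8 and N7, with a positive formal charge on N8 and a negative one on N7. The right-hand side of each reaction is a single molecule with a five-membered ring of three nitrogens and two carbons. Two new bonds close that ring: N5-C4 forms and N7-C2 forms. Gone from the right-hand side are the triple bond of the alkyne and both formal charges of the azide. The one group that is changed sits on N5: allyl in the allyl member, tert-butyl in the tert-butyl member. On the left-hand side it stands on the end nitrogen of the azide chain. On the right-hand side it stands on the same atom, N5, now a ring atom next to C4 and its bromine, and N5 is one of the atoms whose bonds change.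

Two reaction energies within 1.0 kcal/mol of each other are too close to call; otherwise the more negative one is named as the lower; one definition serves both members: right-hand side less left-hand side, taken between the separate, relaxed molecules of the two sides; the four numbers rest on the structures optimised in the gas phase; the level B3LYP-D3(BJ)/def2-SVP and electronic energy are common to the four reaction energies.

The allyl member has a reaction energy of -76.8 kcal/mol in the gas phase, the tert-butyl member one of -73.3 kcal/mol; the allyl member's reaction energy is the lower of the two, by 3.5 kcal/mol.

The reaction energies in a conductor-like polarizable continuum model of acetonitrile are -78.2 kcal/mol (the allyl member) and -73.9 kcal/mol (the tert-butyl member); the difference comes to 4.3 kcal/mol, and the lower value belongs to the allyl member.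

The difference, the tert-butyl member's reaction energy less the allyl member's, is itself a reaction energy: that of a formal exchange, the tert-butyl member's reaction run forwards and the allyl member's run backwards.

As the medium changes, the allyl member's reaction energy shifts by -1.4 kcal/mol, the tert-butyl member's by -0.6 kcal/mol; the difference was +3.5 kcal/mol and becomes +4.3 kcal/mol: a change of 0.8 kcal/mol.

From 327 reactions of this class 420 pairs were formed and counted: the median shift of a reaction energy is 1.2 kcal/mol in size, the median change of a difference 0.4 kcal/mol; eight in ten differences change by 1.0 kcal/mol or less; a lower member can be named in the gas phase in 264 pairs: in the conductor-like model of acetonitrile the same member is lower in 215, the other in 1, and the call is too close in 48; that count includes this pair.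

Looking ahead to the next pair of this class, take the difference as it stands in the gas phase and use that value in the conductor-like model of acetonitrile: eight pairs out of ten stay within 1.0 kcal/mol; the ranking is kept in 215 of 264 ranked pairs; one reaction energy alone shifts by 1.2 kcal/mol in the median, at least double the 0.4 kcal/mol of a difference; whether the continuum model is right in itself, these counts do not say.

In this pair the difference changes by 0.8 kcal/mol, within the rule's 1.0 kcal/mol; the ranking is the same both times: the allyl member lies lower in the gas phase and in the conductor-like model of acetonitrile.

How often such an estimate holds was counted on some computed cases of the class; for further cases it may hold less often.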